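`O=[C:9]=[CH:7]F.CCOC[CH:1]=[O:4]`

As drawn, the ketene carbon C7 bears a hydrogen and a halogen, fluorine in `O=[C:9]=[CH:7]F` and chlorine in `O=[C:9]=[CH:7]Cl`, and that halogen is the one change between the two reactions. The aldehyde `CCOC[CH:1]=[O:4]` is common to both, with an ethoxymethyl group on its carbonyl carbon C1. Two bonds form, C7-C1 and C9-O4. C7-C9 drops to a single bond, and so does C1-O4. The product in each case is a four-membered lactone. The halogen therefore stands directly on an atom that gains a bond.

The forecaster pictured a transition state with negative charge gathering on C7. It reasoned that chlorine would stabilize such a carbon well through its polarizability and the low-lying antibonding orbital of the carbon-chlorine bond. The forecaster argued that the tight lone pairs of fluorine would repel the filled orbital on C7. It reasoned as well that fluorine would donate into the pi system of the ketene and stabilize the reactant, which is a mistake: fluorine is known to destabilize a ketene, more than chlorine does. On that mistaken premise, chlorine was expected to leave its ketene less stabilized and C7 more willing to bond. The forecaster concluded that the chloro member should have the lower barrier, and it guessed a gap in that member's favour.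

The level is ωB97M-V/def2-TZVP//B3LYP-D3(BJ)/def2-SVP in the gas phase and the energies are given in electronic energy, unless something else is named; a barrier is counted from the separated molecules. On the question of direction, the blind forecast that the chloro member would have the lower barrier does not hold: the barrier in electronic energy above the separated molecules at ωB97M-V/def2-TZVP//B3LYP-D3(BJ)/def2-SVP in the gas phase for the chloro member, 17.0 kcal/mol, is higher than that for the fluoro member, 13.9 kcal/mol. The blind forecast of 2.0 kcal/mol for the gap by which the chloro member would lie below the other, both barriers taken in electronic energy above the separated molecules at ωB97M-V/def2-TZVP//B3LYP-D3(BJ)/def2-SVP in the gas phase, came out 5.1 kcal/mol too large. Stated from one member to the other, the barrier in electronic energy above the separated molecules at ωB97M-V/def2-TZVP//B3LYP-D3(BJ)/def2-SVP in the gas phase of the chloro member lies 3.1 kcal/mol above that of the fluoro member. Beside this stands a second pair of barriers: the barrier in electronic energy above the separated molecules at B3LYP-D3(BJ)/def2-SVP in the gas phase for the fluoro member, 8.7 kcal/mol, is lower than that for the chloro member, 12.2 kcal/mol.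

The transition states come next. The charges are IAO charges and the bond orders are of Wiberg's kind, in the IAO basis, at B3LYP-D3(BJ)/def2-SVP. The transition state is early in both members. The halogen stands on C7. The bond to ask about is C7-C1, and then C9-O4. Here the two members are about the same in the share of its change in bond order that C7-C1 has made, the share of its change in bond order that C9-O4 has made and the charge on C1, all at the transition state.

What differs lies elsewhere. At the carbon that bears the halogen, the charge on C7 at the transition state of the chloro member, -0.34 e, is more negative than that at the transition state of the fluoro member, -0.05 e. One atom along, at the carbon that takes on O4, the charge on C9 at the transition state of the chloro member, 0.45 e, is more positive than that at the transition state of the fluoro member, 0.41 e. Where the step ends is the next matter, and the reaction energy in electronic energy between the separate, relaxed molecules of the two sides at ωB97M-V/def2-TZVP//B3LYP-D3(BJ)/def2-SVP in the gas phase for the fluoro member, -46.2 kcal/mol, is lower than that for the chloro member, -39.4 kcal/mol. The aldehyde oxygen remains: the charge on O4 at the transition state of the fluoro member, -0.33 e, is more positive than that at the transition state of the chloro member, -0.37 e.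

Does the charge on O4 go along with the barrier here?

In this pair the lower barrier in electronic energy above the separated molecules at ωB97M-V/def2-TZVP//B3LYP-D3(BJ)/def2-SVP in the gas phase goes with the less negative charge on O4 at the transition state.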